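`C/[N:6]=[N+:3](\[C:8]#N)[N-:1]C`

With N1-C8 to be made and N3-C8 to be broken in `C/[N:6]=[N+:3](\[C:8]#N)[N-:1]C>>C/[N:6]=[N:3]/[N:1](C)[C:8]#N`, what do the structures say of this step, and how far is its barrier corrected? In this step, as in every member of its class, a carbon-nitrogen bond forms and a carbon-nitrogen bond breaks; the members are steps that start from one molecule, all from two public data sets and recomputed here. The sorting looks at the changing bonds and at which of them share an atom, at nothing beyond in the molecule; the members hold up to 9 non-hydrogen atoms. The reactant is an open chain of three nitrogen atoms, N6, N3 and N1, with a methyl group on each end of the chain. N6 has a double bond to N3. N3, the middle atom of the chain, carries the formal positive charge and also holds the cyano group through C8, so it has three neighbours as drawn. N1, at the other end of the chain, carries the formal negative charge and has two neighbours, N3 and its methyl group. C8 has a triple bond to the nitrogen of the cyano group. Reactant and product hold the same atoms, so the step turns one isomer into another. In the step N3-C8 breaks and N1-C8 forms, and the cyano group stands on an end of the chain in the product. N1 now bears three neighbours: N3, its methyl group and C8. N3 now bears two neighbours, N1 and N6, and the formal charges of the reactant are gone. In this class one molecule passes through the saddle point; level, geometries and harmonic frequencies: B3LYP-D3(BJ)/def2-SVP, gas phase; both barriers count from the minimum at the reactant end of the path. The energy that vibrations keep at absolute zero, the zero-point energy, differs between starting point and saddle point: that difference is added to the electronic barrier. In electronic energy the barrier is 36.7 kcal/mol, with zero-point energy 35.3 kcal/mol: this step's correction comes to -1.4 kcal/mol. 49 of this class's steps give a median correction of -2.2 kcal/mol; their middle four fifths span -3.1 kcal/mol to -1.4 kcal/mol; the step told here lies at the upper end of that range. Taking 2.2 kcal/mol off the electronic barrier of each of these steps gave the one with zero-point energy to within 0.9 kcal/mol in at least four cases in five: the margin to keep. Applied here the rule yields 34.5 kcal/mol, the calculation 35.3 kcal/mol; that leaves 0.8 kcal/mol, which is inside the margin.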